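Acetyl member: `CC(=O)[CH:3]=[N+:8]=[N-:5].c1coc([C:2]#[CH:7])n1>>CC(=O)[C@@H:3]1[N:8]=[N:5][C:2](c2ncco2)=[CH:7]1`

Methyl member: `C[CH:3]=[N+:8]=[N-:5].c1coc([C:2]#[CH:7])n1>>C[C@H:3]1[N:8]=[N:5][C:2](c2ncco2)=[CH:7]1`

As drawn, from left to right, either reaction is a 1,3-dipolar cycloaddition of a diazo compound to an alkyne.

Same in the acetyl member and the methyl member: the alkyne, an oxazole ring carrying an ethynyl group at the ring carbon between its oxygen and nitrogen. C2 is the alkyne carbon bonded to that ring; C7 is the terminal alkyne carbon with its hydrogen. The diazo unit is also the same, C3, N8 and N5 in a row: C3 is the carbon, N8 the central nitrogen with the formal plus charge, N5 the terminal nitrogen with the formal minus charge. Two bonds form in each reaction, C3-C7 and N5-C2. Nothing is drawn as breaking outright: C3-N8 drops to a single bond, and the triple bond C7-C2 ends up as a double bond.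

The one change is the group on C3, an atom that gains a bond. The acetyl member has an acetyl group there, its carbonyl carbon bonded straight to C3; the methyl member has a methyl group there. Each product is a five-membered ring of C3, N8, N5, C2 and C7, with double bonds N8-N5 and C7-C2. Its C3 has four single bonds: to N8, C7, hydrogen and the varied group. The oxazole ring stays on C2.

All barriers here are electronic energies in the gas phase; no lower barrier is named where the two lie within 1.0 kcal/mol; each structure is the one optimised at B3LYP-D3(BJ)/def2-SVP, whatever the level of its energy; the two barriers have one kind of zero: the separated molecules. The barriers at B3LYP-D3(BJ)/def2-SVP are 13.2 kcal/mol for the acetyl member and 8.3 kcal/mol for the methyl member; the gap is 4.9 kcal/mol, and the lower barrier is the methyl member's. For the acetyl member the barrier at B3LYP-D3(BJ)/def2-TZVP is 15.8 kcal/mol, for the methyl member it is 9.9 kcal/mol: the methyl member has the lower one, by 5.9 kcal/mol. The change from B3LYP-D3(BJ)/def2-SVP to B3LYP-D3(BJ)/def2-TZVP moves the acetyl member's barrier by +2.6 kcal/mol and the methyl member's by +1.6 kcal/mol; the gap, the methyl member's barrier less the acetyl member's, goes from -4.9 kcal/mol to -5.9 kcal/mol: a move of 1.0 kcal/mol. For the 327 pairs counted in this class, which 313 reactions make up, the median size of a barrier's move is 2.4 kcal/mol, that of a gap's move 0.4 kcal/mol; 1.0 kcal/mol or less holds for eight of ten gaps; among the 226 pairs with a called gap at B3LYP-D3(BJ)/def2-SVP the order is the same at B3LYP-D3(BJ)/def2-TZVP for 201, the other way round for 1 and too close to call for 24; the count holds this pair too. For a further pair of this class, take the gap at B3LYP-D3(BJ)/def2-SVP as the estimate of the gap at B3LYP-D3(BJ)/def2-TZVP, usually to within 1.0 kcal/mol; a single barrier is another matter: its median move, 2.4 kcal/mol, is at least twice the gap's, 0.4 kcal/mol; how true either level is lies outside these numbers. For this pair the gap's move is 1.0 kcal/mol: within the 1.0 kcal/mol of eight in ten; and the order stands: the lower barrier is the methyl member's at B3LYP-D3(BJ)/def2-SVP and at B3LYP-D3(BJ)/def2-TZVP.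

How often such an estimate holds was counted on some computed cases of the class; for further cases it may hold less often.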